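`C[C:8](C)=[CH:7][CH2:3][O:6][S@@:1](=O)c1ccc([N+](=O)[O-])cc1>>C[C:8](C)([CH:7]=[CH2:3])[S:1](=O)(c1ccc([N+](=O)[O-])cc1)=[O:6]`

`C[C:8](C)=[CH:7][CH2:3][O:6][S@:1](=O)C#N>>C[C:8](C)([CH:7]=[CH2:3])[S:1](=O)(C#N)=[O:6]`

The two reactions shown share their class: either one, taken from left to right as drawn, is a [2,3] rearrangement of an allyl sulfinate to an allyl sulfone.

Same in both members: the left-hand side is an allyl sulfinate built on the chain C8, C7, C3, O6, S1. C8 carries two methyl groups and is double-bonded to C7. C7 is singly bonded to the methylene carbon C3, C3 is bonded to O6, and O6 is singly bonded to S1, which also holds one doubly bonded oxygen.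

The right-hand side of both is an allyl sulfone. S1 carries O6 and the other oxygen, both doubly bonded, and C8 is now a quaternary carbon bearing the two methyl groups, S1 and C7. C7 and C3 make up a vinyl end.

For both members, C8-S1 forms and C3-O6 breaks. C8-C7 drops to a single bond, C7-C3 rises to a double bond, and O6-S1 rises to a double bond.

The one changed thing is the remaining group on S1. In the 4-nitrophenyl member it is a benzene ring bonded to S1 through a ring carbon, with a nitro group at the para position. In the cyano member it is the cyano group, bonded to S1 through its carbon. On both sides of each reaction this group sits directly on S1, an atom whose bonds change. The nitro group itself is on no such atom and next to none.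

Reactants and products keep the structures optimised at B3LYP-D3(BJ)/def2-SVP, at whichever level their energy is computed; which member has the lower, that is the more negative, reaction energy is said only for differences above 1.0 kcal/mol; what is compared throughout is the electronic reaction energy in the gas phase; for both members the reaction energy is taken between the reactant and the product, each at its lowest located minimum, right-hand side less left-hand side.

For the reaction energy at B3LYP-D3(BJ)/def2-SVP the calculation returns 0.9 kcal/mol for the 4-nitrophenyl member and 8.6 kcal/mol for the cyano member; the two differ by 7.7 kcal/mol, with the 4-nitrophenyl member the lower.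

At B3LYP-D3(BJ)/def2-TZVP the reaction energy of the 4-nitrophenyl member is -11.0 kcal/mol and that of the cyano member -3.2 kcal/mol; the two differ by 7.8 kcal/mol, with the 4-nitrophenyl member the lower.

The difference, the cyano member's reaction energy less the 4-nitrophenyl member's, is itself a reaction energy: that of a formal exchange, the cyano member's reaction run forwards and the 4-nitrophenyl member's run backwards.

From B3LYP-D3(BJ)/def2-SVP to B3LYP-D3(BJ)/def2-TZVP, -11.9 kcal/mol is the shift of the 4-nitrophenyl member's reaction energy and -11.8 kcal/mol that of the cyano member's; the difference was +7.7 kcal/mol and becomes +7.8 kcal/mol: a change of 0.1 kcal/mol.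

From 66 reactions of this class 98 pairs were formed and counted: a pair's difference changes by a median of 0.4 kcal/mol, against 14.0 kcal/mol for a reaction energy alone, both as sizes; in eight pairs out of ten the change is 0.8 kcal/mol or less; a lower member is named at B3LYP-D3(BJ)/def2-SVP in 62 pairs; at B3LYP-D3(BJ)/def2-TZVP that member stays lower in 54, gives way in none, and the call is too close in 8; this pair is one of the pairs counted for the class.

Given a further pair from this class, carry the difference at B3LYP-D3(BJ)/def2-SVP over unchanged; eight times out of ten the difference at B3LYP-D3(BJ)/def2-TZVP lies within 0.8 kcal/mol of that; the ranking is kept in 54 of 62 ranked pairs; for a single reaction energy the median shift is 14.0 kcal/mol: at least twice a difference's 0.4 kcal/mol; the accuracy of either level is not what these counts test.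

Held against that rule, this pair's difference changes by 0.1 kcal/mol, within the rule's 0.8 kcal/mol; and the 4-nitrophenyl member keeps the lower reaction energy from B3LYP-D3(BJ)/def2-SVP to B3LYP-D3(BJ)/def2-TZVP.

How often such an estimate holds was counted on some computed cases of the class; for further cases it may hold less often.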